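The forecaster could see the two drawn structures, the list of bonds that change, and the level and medium of the calculation; no geometry, no energy and no bond order of the saddle point was available to it. The reaction is `C/[CH:2]=[CH:6]\C[N:4](O)[C:3](N)=O>>C[C@H:2]([C:3](N)=O)[C@H:6]1C[N:4]1O`. In the reactant `C/[CH:2]=[CH:6]\C[N:4](O)[C:3](N)=O` the nitrogen N4 bears a hydroxyl group, the carbonyl carbon C3 and a methylene group that is attached to the alkene carbon C6. In the product `C[C@H:2]([C:3](N)=O)[C@H:6]1C[N:4]1O` N4, C6 and that methylene carbon make up a three-membered ring, and C3 sits on C2. Between the two drawings C3-C2 forms, N4-C6 forms and N4-C3 breaks, while C6-C2 drops to a single bond. The reacting atoms C2, C6, N4 and C3 form a ring of four atoms at the transition state.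

The forecaster reasoned that a four-centre arrangement with a carbon group migrating from nitrogen to carbon would be orbitally awkward and geometrically costly. It reasoned further that the conjugation of C3 with N4 would be sacrificed as their bond lengthens. The product was expected to lie above the reactant, since the forecaster thought that it pays for a three-membered ring and gives up the conjugation of the urea unit. From these points the forecaster concluded that the barrier should be very high. The forecaster argued that much reorganisation would be needed before the new bonds could stabilise the structure, so it expected a late transition state. For the distances, the forecaster assumed that the four-centre geometry would force intermediate values. The breaking N4-C3 bond was expected to be stretched only moderately, because the forecaster thought that nitrogen-carbon bonds lengthen less before the new bonds take over. The forecaster judged that the groups on N4 and C3 would keep the migrating carbon somewhat electrophilic, and that this would keep the forming C3-C2 contact relatively short.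

Turning to the geometry, the calculation gives lengths of 1.93 Å for C3-C2 and 1.76 Å for N4-C6 and 1.65 Å for N4-C3 at the transition state. A note on the electronic descriptors comes next: the charges are IAO charges and the bond orders are of Wiberg's kind, in the IAO basis, at B3LYP-D3(BJ)/def2-SVP on the data set's geometries. On the share of change in each bond: C3-C2 has made 53% of its change in bond order at the transition state, and N4-C6 has made 57% of its change in bond order. For the breaking bond, N4-C3 has made 41% of its change in bond order. The former double bond appears as C6-C2 with a bond order of 1.22. The calculation also finds that on average the three forming and breaking bonds stand at 50% of their change in bond order.

The energies need their convention stated: barriers are counted from the reactant as the data set optimised it on its own; unless something else is named they are given in electronic energy, in the gas phase, at B3LYP-D3/TZVP. The energies are the RGD1 data set's own, at B3LYP-D3/TZVP; the set assigned the saddle point to this reaction with a trained classifier and reports no path followed from it at a DFT level; bond orders and charges are ours, at B3LYP-D3(BJ)/def2-SVP on the data set's geometries. The calculation gives a 79.7 kcal/mol barrier in electronic energy at B3LYP-D3/TZVP in the gas phase (above the reactant as the data set optimised it on its own). The two sides of the reaction are separated by a reaction energy of 15.2 kcal/mol in electronic energy at B3LYP-D3/TZVP in the gas phase (between the molecules of the two sides, each as the data set optimised it on its own). For the back reaction the calculation gives a reverse barrier in electronic energy at B3LYP-D3/TZVP in the gas phase (above the product as the data set optimised it on its own) that comes to 64.4 kcal/mol.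

The verdicts can be taken item by item. On the barrier: the blind forecast of 48.0 kcal/mol for the barrier in electronic energy at B3LYP-D3/TZVP in the gas phase (above the reactant as the data set optimised it on its own) was 31.7 kcal/mol too low. On the position of the saddle point: the blind forecast that the transition state would be late does not hold: the saddle point is central. On the forming carbon-carbon bond: the blind forecast of 2.10 Å for C3-C2 at the transition state was 0.17 Å too long. On the breaking bond to nitrogen: the forecast of 1.90 Å for N4-C3 was 0.25 Å too long.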